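As drawn, the step is `C[C@H](c1ccccc1F)[CH:8]=[O+:6][BH-:9](C)C>>C[C@H](c1ccccc1F)[CH2:8][O:6][B:9](C)C`. On the boron atom B9 of the reactant stand two methyl groups and the hydrogen H9, and its fourth bond runs to O6. That oxygen is double-bonded to C8, which carries one hydrogen and, as its carbon neighbour, a stereocentre. The stereocentre bears a methyl group, a hydrogen and an ortho-fluorophenyl ring, with the fluorine on the ring carbon next to the point of attachment. That ring is bonded to no labelled atom: the stereocentre lies between it and C8. The reactant carries two formal charges, a negative one on B9 and a positive one on O6, and the product carries none.

Reading across the arrow, H9 has left B9 and stands on C8, which now bears two hydrogens as a methylene end. O6 sits between C8 and B9 with a single bond to each, and B9 is left with three bonds, to its two methyl groups and to O6. In the reactant O6 is the one atom bonded to both B9 and C8, so H9 passes between two atoms that share a neighbour. No second molecule appears on either side of the arrow. The methyl groups on boron, the stereocentre and the fluorinated ring stand unchanged on both sides, and the stereocentre keeps its drawn configuration. With two hydrogens on it, C8 is no new stereocentre, so the product has one stereocentre, as the reactant does.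

The drawings fix the two ends of the path and give no height for the saddle point between them. How high is it?

Energies are electronic, at B3LYP-D3(BJ)/def2-SVP; the barrier is counted from the minimum at the reactant end of the path; each number in a solvent rests on single points at the gas-phase geometries and is set against the gas phase; 0.5 kcal/mol or less counts as about the same. For the passage of H9 from B9 to C8, the calculation gives a barrier of 11.7 kcal/mol in the gas phase. For acetonitrile, the conductor-like model raises the barrier by 1.5 kcal/mol; SMD raises it by 1.9 kcal/mol. For toluene, the conductor-like model raises the barrier by 0.8 kcal/mol; SMD raises it by 0.6 kcal/mol. Acetonitrile leaves the barrier 0.7 kcal/mol above where toluene leaves it, both in the conductor-like model.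

Charges are IAO charges. The named atoms are H9, the hydrogen drawn on boron, B9, the boron atom, O6, the oxygen between boron and carbon, and C8, the carbon next to the stereocentre; H9-C8 forms, B9-H9 breaks, and C8-O6 drops to a single bond, while B9-O6 is drawn as a single bond on both sides. At the transition state the named atoms bear 0.22 e more charge, signs aside, than at the reactant end of the path. In every 100 steps computed alike whose named atoms bear over 0.10 e more charge, signs aside, at the transition state, acetonitrile in the conductor-like model lowers the barrier in 62, raises it in 17 and leaves it about the same in 21: this step belongs to the 17 with the higher barrier; in SMD acetonitrile raises this step's barrier.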